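`C/[N:4]=[C:6](\N)[C@:8](C)(N)[C:5]#N`

The ring of atoms in which the bonds change has four atoms at the saddle point: N4, C6, C8 and C5. The reaction as drawn is `C/[N:4]=[C:6](\N)[C@:8](C)(N)[C:5]#N>>C[N:4]([C:5]#N)/[C:6](N)=[C:8](\C)N`. The bonds that change in this step: a carbon-nitrogen bond forms, a carbon-carbon bond breaks, a carbon-carbon single bond becomes a double bond and a carbon-nitrogen double bond becomes a single bond; the members of its class, steps that start from one molecule, drawn from a public data set and recomputed here, share this pattern. Membership goes by the changing bonds and by which of them share an atom, not by what else the molecule bears; the largest member has 10 non-hydrogen atoms.

The reactant is a single open-chain molecule built around two adjacent carbon atoms, C6 and C8, joined by a single bond. C6 is the central carbon of an amidine unit: it bears an amino group and is double-bonded to N4, which carries a methyl group. C8 is a stereocentre with four different substituents: C6, a methyl group, an amino group and a cyano group, whose carbon is C5. N4 and C5 are unbonded in the reactant and are linked through the chain C6 and C8. In the step, the N4-C5 bond forms and the C8-C5 bond breaks. C8-C6 rises to a double bond, and C6-N4 drops to a single bond. The product is a cyanamide: N4 now bears the cyano group beside its methyl group and C6. The new carbon-carbon double bond joins C6, with its amino group and N4, to C8, which bears a methyl group and an amino group and is no longer a stereocentre.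

Both barriers count from the minimum at the reactant end of the path, at B3LYP-D3(BJ)/def2-SVP in the gas phase, with geometries and harmonic frequencies of that level; in this class one molecule passes through the saddle point. At absolute zero the vibrations still hold energy, the zero-point energy; its change up to the saddle point corrects the electronic barrier. This step's barrier is 54.7 kcal/mol in electronic energy and 53.4 kcal/mol with zero-point energy: a correction of -1.3 kcal/mol. The class is counted over 281 steps: their median correction is -2.1 kcal/mol, and four in five of them fall between -3.2 kcal/mol and -1.4 kcal/mol; the step told here lies over that range. The rule to carry over: electronic barrier less 2.1 kcal/mol gives the barrier with zero-point energy, within 1.1 kcal/mol for at least four in five counted steps. What the median correction gives here, 52.6 kcal/mol, misses the computed 53.4 kcal/mol by 0.8 kcal/mol: inside the margin; the margin is the longer of that range's two sides from the median, so a step beyond the end nearer the median can still lie inside it.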